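Look first at which groups sit at the reacting atoms in this reaction: `C[C:5](Cl)=[C:8]=O.CC(C)[CH:3]=[C:4]=O>>CC(C)[C@@H:3]1[C:8](=O)[C@@:5](C)(Cl)[C:4]1=O`. As drawn, from left to right, this step is a [2+2] cycloaddition of two ketenes to a cyclobutane-1,3-dione. What do you find on each ketene? In `C[C:5](Cl)=[C:8]=O`, C5 carries a methyl group and a chlorine atom and is double-bonded to C8, the central carbon of that ketene, which bears its oxygen. In `CC(C)[CH:3]=[C:4]=O`, C3 carries one hydrogen and an isopropyl group and is double-bonded to C4, the central carbon of that ketene, which bears its oxygen. Which bonds must change? Two bonds form, each joining the central carbon of one ketene to the substituted end of the other: C5-C4 and C8-C3. C5-C8 drops to a single bond, and C3-C4 drops to a single bond. What is new in the product? A four-membered ring runs C3, C8, C5, C4; C8 and C4 are now ring ketone carbons, and C3 and C5 are now ring stereocentres. Gas phase, electronic energies, barriers from the separated molecules; the geometries come from B3LYP-D3(BJ)/def2-SVP. At B3LYP/def2-SVP this step's barrier is 20.5 kcal/mol, at B3LYP-D3(BJ)/def2-SVP 14.1 kcal/mol: a move by -6.4 kcal/mol. That move has a median of -6.7 kcal/mol in its class (50 steps computed alike) and runs from -8.0 kcal/mol to -5.1 kcal/mol in eight of ten: this step lies inside that span. For a next step computed alike expect the barrier at B3LYP-D3(BJ)/def2-SVP within 1.6 kcal/mol of its barrier at B3LYP/def2-SVP plus the class's median: of the steps counted, eight of ten or more bear that out. This step's own barriers, 20.5 kcal/mol at B3LYP/def2-SVP and 14.1 kcal/mol at B3LYP-D3(BJ)/def2-SVP, differ by 6.4 kcal/mol; adding the median gives 13.8 kcal/mol and leaves 0.3 kcal/mol: within the allowance. The 50 steps counted include this step.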